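How high is the barrier between these two molecules and their product, and do the new bonds stand at equal length at the saddle point? The substrate and the anisyl azide appear on the left of `O=c1n(ccc(=O)[nH]1)[C@@H]1O[C@H](CO)[C@H]([C:2]#[CH:8])[C@H]1O.[N:5](c1ccc(OC)cc1)=[N+:3]=[N-:1]>>c1(OC)ccc(-[n:5]2[cH:8][c:2]([n:1][n:3]2)[C@H]2[C@H](O[C@@H](n3c([nH]c(cc3)=O)=O)[C@@H]2O)CO)cc1`. This is a cycloaddition of an azide to a terminal alkyne that gives the 1,4-triazole.

What can be read off the drawing? C8-N5 and C2-N1 are new bonds, and neither exists in the reactants. C8 carries a hydrogen, and C2 carries a ring carbon of the substrate. That ring has five atoms, one of them oxygen, and the ring carbons on either side of the one bearing the alkyne hold a hydroxyl group and a hydroxymethyl group. In the azide, N5 carries the methoxy-substituted benzene ring, N3 is the central nitrogen with a formal positive charge, and N1 is the terminal nitrogen with a formal negative charge. The product holds a new five-membered ring. Structures and energies come from OrbMol v2, a neural network potential. The potential was fitted to ωB97M-V with def2-TZVPD. Geometries and energies both carry a correction from a small network trained on similar steps at the potential's target DFT level.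

Are the new bonds equally long at the saddle point? On length, C8-N5 in the transition structure, 2.11 Å, is shorter than C2-N1, 2.15 Å. How do those distances stand against the finished bonds? The calculation places C8-N5 at 1.35 Å at the product end of the path, beside a C2-N1 distance of 1.36 Å in the path's last minimum.

Length is one measure of a bond. For a second one, GFN2-xTB provided charges and Wiberg bond orders. What bonding do the new contacts show? The computed structure has a C8-N5 bond order of 0.26 at the saddle point, beside a C2-N1 bond order of 0.27. What remains in the bonds drawn as multiple in the reactants, the alkyne's C8-C2 and the azide's N5-N3 and N3-N1? The same structure holds a C8-C2 bond order of 2.57 in the transition structure, an N5-N3 bond order of 1.45 and an N3-N1 bond order of 2.08.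

The question of cost is open. Barriers count from the isolated molecules, as gas-phase electronic energy. How large is the barrier? The calculation arrives at an activation barrier of 20.5 kcal/mol. And what is the balance of the whole step? Its balance is an energy of reaction of -72.1 kcal/mol between the separated, relaxed molecules of the two sides. The path started from a single initial conformer.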